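What do the drawn structures show? The reactant `[n:5]1[n:2][cH:1][n:6]([CH3:9])[cH:4]1` is a five-membered ring of two carbons and three nitrogens. N6 carries the methyl carbon C9 and sits between the two ring carbons C1 and C4, each of which bears one hydrogen. N2 and N5 are bonded to each other and close the ring on the other side. In the product `[N:5]1=[N:2][C@H:1]([CH3:9])[N:6]=[CH:4]1` the methyl group stands on C1, which now holds four single bonds and is a stereocentre.

Which bonds have to change? C9-N6 breaks and C9-C1 forms. C1 and N6 are neighbours in the ring, so the three reacting atoms C9, C1 and N6 make a three-membered ring at the saddle point. In the product drawing, double bonds stand at N6-C4 and at N5-N2.

What would one expect from the structures alone? The forecaster reasoned that the reactant ring is a very stable arrangement whose stabilisation would be given up in the product. It mistakenly thought that a methyl carbon bridging two atoms with a single electron pair should be electronically unfavourable; such a bridge is in fact symmetry-allowed, as is this sigmatropic shift. It held that the lone pairs of the ring nitrogens could offer only limited help, and it therefore expected a very high barrier. The forecaster argued that a product lying above the reactant should give a product-like saddle point. It pictured the methyl carbon almost evenly placed over the edge but leaning toward C1, so that C9-C1 would be further along than C9-N6. Both partial bonds were expected to be long, and the forecaster guessed the new one to be the shorter of the two.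

How long are the two partial bonds? The calculation gives C9-C1 at 1.99 Å and C9-N6 at 1.97 Å at the transition state. For reference it gives C9-N6 measuring 1.46 Å in the reactant as the data set optimised it and C9-C1 measuring 1.54 Å in the product as the data set optimised it. On the forming bond, the blind forecast of 1.97 Å for C9-C1 at the transition state came out 0.02 Å too short, which counts as a hit. On the breaking bond, the forecast of 2.04 Å for C9-N6 came out 0.07 Å too long, which counts as a hit.

How far has each bond come? A word on the terms: by bond order is meant the Wiberg bond order in the IAO basis, by charge the IAO charge, at B3LYP-D3(BJ)/def2-SVP on the data set's geometries. The calculation gives a C9-C1 bond order of 0.42 at the transition state and a C9-N6 bond order of 0.45. As shares of the change: C9-C1 has made 42% of its change in bond order, and C9-N6 has made 55% of its change in bond order. The blind forecast that C9-C1 would be further along than C9-N6 at the transition state has the numbers leaning against it: they put C9-N6 ahead, though not by enough on every measure for a firm call.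

Which side does the saddle point look like? By the calculation, on average the two forming and breaking bonds stand at 49% of their change in bond order at the transition state, and this is a central transition state. The ring bonds take part as well: the calculation gives an N6-C4 bond order of 1.36 at the transition state and an N5-N2 bond order of 1.37, beside an N2-C1 bond order of 1.43 and a C4-N5 bond order of 1.48.

Where does charge sit on the nitrogen that gives up the methyl group? The calculation gives a charge of -0.10 e on N6 in the reactant as the data set optimised it and a charge of -0.26 e on N6 at the transition state.

How high is the barrier? For the energies, the level is B97-D3/def2-mSVP in the gas phase and the energies are given in electronic energy, unless something else is named; a barrier is counted from the reactant as the data set optimised it. The energies at B97-D3/def2-mSVP are those of the data set of Grambow, Pattanaik and Green; the set checked that the motion of the imaginary mode fits the bonds that change and reports no path followed down from the saddle point; bond orders, charges and any energy named at B3LYP-D3(BJ)/def2-SVP are ours, on the data set's geometries. The calculation gives a barrier of 61.2 kcal/mol in electronic energy at B97-D3/def2-mSVP in the gas phase (above the reactant as the data set optimised it). On that figure, the blind forecast of 68.0 kcal/mol for the barrier in electronic energy at B97-D3/def2-mSVP in the gas phase (above the reactant as the data set optimised it) came out 6.8 kcal/mol too high.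

How do the two sides compare, and what does the way back cost? The calculation gives a reaction energy of 16.2 kcal/mol in electronic energy at B97-D3/def2-mSVP in the gas phase (between the two sides as the data set optimised them). For the back reaction it gives a 45.1 kcal/mol reverse barrier in electronic energy at B97-D3/def2-mSVP in the gas phase (above the product as the data set optimised it).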